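Read the drawing atom by atom: `CCOC(=O)[C@@H:9]1[CH2:4][C:7](C(F)(F)F)=[N:3]1>>CCOC(=O)/[CH:9]=[N:3]\[C:7](C(F)(F)F)=[CH2:4]`. C9 carries the ester group and one hydrogen, and it is bonded to N3 and to C4. C4 is a methylene group. C7 carries the trifluoromethyl group and sits between C4 and N3, with a double bond to N3. The reactant holds a four-membered ring, and the product holds none.

What has to change? C4-C9 breaks, and this opens the ring. C7-N3 drops to a single bond. N3-C9 rises to a double bond. C4-C7 rises to a double bond. In the product the ester group is still on C9, the trifluoromethyl group is still on C7, and the methylene group C4 forms the end of the chain.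

The step drawn here, read from left to right, is a four-electron ring opening of a 1-azetine.

Several numbers can carry the name of the barrier of this one saddle point. How high does the saddle point stand above the ring? Barriers are counted from the reactant at its lowest located minimum; unless something else is named they are given in electronic energy, in the gas phase, at ωB97M-V/def2-TZVP//B3LYP-D3(BJ)/def2-SVP. For the ring opening the calculation finds a 35.9 kcal/mol barrier in electronic energy above the reactant at its lowest located minimum at ωB97M-V/def2-TZVP//B3LYP-D3(BJ)/def2-SVP in the gas phase.

From where else can the count begin? The reactant is one molecule, so each zero here is a minimum of that molecule. The path of this step has a minimum at its reactant end, a starting point of its own. For the same saddle point the calculation also has a 35.7 kcal/mol barrier in electronic energy above the minimum at the reactant end of the path at ωB97M-V/def2-TZVP//B3LYP-D3(BJ)/def2-SVP in the gas phase.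

What do other levels give on the same geometries? The barrier in electronic energy above the reactant at its lowest located minimum in the gas phase, always with the saddle point and the minima on both sides as optimised at B3LYP-D3(BJ)/def2-SVP, comes to 32.0 kcal/mol at B3LYP-D3(BJ)/def2-SVP, 32.5 kcal/mol at B3LYP-D3(BJ)/6-31G(d), 35.1 kcal/mol at PBE0-D3(BJ)/def2-SVP, 37.5 kcal/mol at ωB97X-D/def2-SVP and 35.9 kcal/mol at ωB97M-V/def2-TZVP.

How far does each stand from the level at which the geometries were optimised? In the first comparison, set against B3LYP-D3(BJ)/def2-SVP, B3LYP-D3(BJ)/6-31G(d)//B3LYP-D3(BJ)/def2-SVP moves the barrier, counted from the reactant at its lowest located minimum, by 0.5 kcal/mol, which counts as about the same, both in electronic energy in the gas phase. In the second, set against B3LYP-D3(BJ)/def2-SVP, PBE0-D3(BJ)/def2-SVP//B3LYP-D3(BJ)/def2-SVP raises the barrier, counted from the reactant at its lowest located minimum, by 3.1 kcal/mol, both in electronic energy in the gas phase. In the third, set against B3LYP-D3(BJ)/def2-SVP, ωB97X-D/def2-SVP//B3LYP-D3(BJ)/def2-SVP raises the barrier, counted from the reactant at its lowest located minimum, by 5.5 kcal/mol, both in electronic energy in the gas phase.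

Where does the step lead, once the ring has become the open chain?

The ring opening shows a reaction energy of -4.9 kcal/mol in electronic energy between the minima at the two ends of the path at B3LYP-D3(BJ)/def2-SVP in the gas phase. The step has a reaction energy of 0.3 kcal/mol in electronic energy between the minima at the two ends of the path at ωB97M-V/def2-TZVP//B3LYP-D3(BJ)/def2-SVP in the gas phase.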